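How much separates the endo path from the exo path when one diene meets one carbon-sulfur double bond? I start with the two molecules on the drawing. The diene is `C1[CH:7]=[CH:5][CH:4]=[CH:8]1`, a five-membered ring that carries two double bonds, C7-C5 and C4-C8, joined through C5-C4 and closed by an unlabelled methylene carbon. Its partner is `C[CH:2]=[S:3]`, with a methyl group on C2 and a double bond from C2 to S3.

The whole change as drawn is `C1[CH:7]=[CH:5][CH:4]=[CH:8]1.C[CH:2]=[S:3]>>C[C@@H:2]1[C@H:7]2C[C@H:8]([CH:4]=[CH:5]2)[S:3]1`. Reading across that arrow, two bonds form, C7-C2 and C8-S3. C7-C5 and C4-C8 drop to single bonds, C5-C4 rises to a double bond, and C2-S3 drops to a single bond. The product is a bicycle with three bridges between C7 and C8: the methylene carbon, then C5 and C4 with their new double bond, then C2 and S3.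

Both paths make the same bonds from the same two molecules. The fork is one of name: the endo path leads to `C[C@H:2]1[S:3][C@H:8]2[CH:4]=[CH:5][C@@H:7]1C2` and the exo path to `C[C@H:2]1[S:3][C@@H:8]2[CH:4]=[CH:5][C@H:7]1C2`, two stereoisomers with identical connections. On both paths, the reacting atoms C7, C5, C4, C8, S3 and C2 form a ring of six atoms at the transition state.

That leaves several things to settle. How high is each barrier from the starting pair? How far apart are the two barriers, and can a winner be named? Do the two products differ in energy? Do the two saddle points differ in how far the bonds have come, or in where the charge sits?

For talk of bonds and charges, the bond orders are of Wiberg's kind, in the IAO basis and the charges are IAO charges, at B3LYP-D3(BJ)/def2-SVP. At the two saddle points, the transition state is early in both paths.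

Now to the energies, where the setting, unless another is named: electronic energy, ωB97M-V/def2-TZVP//B3LYP-D3(BJ)/def2-SVP, the gas phase; a barrier is measured from the separated molecules. Set side by side, the barrier in electronic energy above the separated molecules at ωB97M-V/def2-TZVP//B3LYP-D3(BJ)/def2-SVP in the gas phase on the endo path, 6.2 kcal/mol, and that on the exo path, 7.2 kcal/mol, are about the same. As a single gap, the barrier in electronic energy above the separated molecules at ωB97M-V/def2-TZVP//B3LYP-D3(BJ)/def2-SVP in the gas phase of the exo path and that of the endo path lie 1.0 kcal/mol apart, which counts as about the same. The endo path and the exo path lie too close to name a winner.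

Next I look at what each path delivers. For the two stereoisomers at the end of the arrow, the reaction energy in electronic energy between the separate, relaxed molecules of the two sides at ωB97M-V/def2-TZVP//B3LYP-D3(BJ)/def2-SVP in the gas phase on the endo path, -32.1 kcal/mol, and that on the exo path, -31.9 kcal/mol, are about the same.

How do the two saddle points compare in the progress of C7-C2 and C8-S3, and in the charges on C7, C8, C2 and S3? The two paths are about the same in the mean share of their change in bond order that the two forming bonds have made, the charge on C7, the charge on C8, the charge on C2, the charge on S3 and the synchronicity, all at the transition state.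

The same two saddle points carry a second pair of barriers, and the barrier in electronic energy above the separated molecules at B3LYP-D3(BJ)/def2-SVP in the gas phase on the endo path, 0.8 kcal/mol, is lower than that on the exo path, 1.9 kcal/mol.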